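The bonds to make in `N#C[C:7]#[N+:2][N-:4]c1ccccc1.c1coc([CH:8]=[O:6])n1>>N#C[C:7]1=[N:2][N:4](c2ccccc2)[C@@H:8](c2ncco2)[O:6]1` are C7-O6 and N4-C8. Nothing on the drawing is cut outright. C7-N2 is triple on the left and double on the right, and O6-C8 drops to a single bond. On the left N2 carries the formal plus charge and N4 the formal minus charge; on the right both are neutral. C7 carries the cyano group, N4 the phenyl group, and C8, the aldehyde carbon, the oxazole ring. So O6 ends up on C7 and N4 on C8, and C7, N2, N4, C8 and O6 make up a five-membered ring in the product.

The step drawn here, read from left to right, is a 1,3-dipolar cycloaddition of a nitrile imine to a carbonyl group.

The saddle point and the minima on both sides were optimised at B3LYP-D3(BJ)/def2-SVP, and every other level here is a single point on those structures. At the saddle point the reacting atoms form a ring of five.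

Open questions for later me: how high does the saddle point stand above the separated molecules? How high above the complex of the two partners? And how far does each number differ from level to level?

Energies are given in electronic energy at B3LYP-D3(BJ)/def2-SVP in the gas phase and a barrier is counted from the separated molecules, unless something else is named. The saddle point comes out with a 1.5 kcal/mol barrier at B3LYP-D3(BJ)/def2-SVP in the gas phase, in electronic energy, above the separated molecules. Taking the complex as the start gives an 11.1 kcal/mol barrier at B3LYP-D3(BJ)/def2-SVP in the gas phase, in electronic energy, above the complex of the two partners. Between the two starting points, counted from the complex of the two partners the barrier in electronic energy at B3LYP-D3(BJ)/def2-SVP in the gas phase is 9.6 kcal/mol higher than counted from the separated molecules. One caution: in a basis of this size each partner borrows the other's basis functions once the two are close, which lowers the complex and the transition state by a few kcal/mol against the separated molecules (basis-set superposition).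

Now the same structures at the other two levels, one after the other.

The first single point gives a 1.4 kcal/mol barrier at PBE0-D3(BJ)/def2-SVP//B3LYP-D3(BJ)/def2-SVP in the gas phase, in electronic energy, above the separated molecules. Counted from the complex, the same single point has a 10.1 kcal/mol barrier at PBE0-D3(BJ)/def2-SVP//B3LYP-D3(BJ)/def2-SVP in the gas phase, in electronic energy, above the complex of the two partners. The remaining single point brings a 7.5 kcal/mol barrier at M06-2X/def2-TZVP//B3LYP-D3(BJ)/def2-SVP in the gas phase, in electronic energy, above the separated molecules.

What about the whole step, product against reactants? On the geometry's own level the calculation arrives at a -46.3 kcal/mol reaction energy at B3LYP-D3(BJ)/def2-SVP in the gas phase, in electronic energy, between the separate, relaxed molecules of the two sides. The first single point has a -54.8 kcal/mol reaction energy at PBE0-D3(BJ)/def2-SVP//B3LYP-D3(BJ)/def2-SVP in the gas phase, in electronic energy, between the separate, relaxed molecules of the two sides. The remaining one comes to a -51.7 kcal/mol reaction energy at M06-2X/def2-TZVP//B3LYP-D3(BJ)/def2-SVP in the gas phase, in electronic energy, between the separate, relaxed molecules of the two sides.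

Last, the barrier shifts against the geometry's own level, in the same order as above.

Going from B3LYP-D3(BJ)/def2-SVP to PBE0-D3(BJ)/def2-SVP//B3LYP-D3(BJ)/def2-SVP, in electronic energy in the gas phase, moves the barrier, counted from the separated molecules, by 0.1 kcal/mol: the two values count as about the same. For the remaining single point, going from B3LYP-D3(BJ)/def2-SVP to M06-2X/def2-TZVP//B3LYP-D3(BJ)/def2-SVP, in electronic energy in the gas phase, raises the barrier, counted from the separated molecules, by 6.0 kcal/mol.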